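Look at the groups on the reacting atoms before anything else, and start from the reaction as drawn: `C[C:3]1=[CH:7][CH:5]=[CH:2]CC1.CC(=O)[C:6]#[CH:9]>>CC(=O)[C:6]1=[CH:9][C@:3]2(C)CC[C@H:2]1[CH:5]=[CH:7]2`. On the left, the ring holds two double bonds, C3-C7 and C5-C2. C3 carries a methyl group, while C2 carries a hydrogen and stands next to a ring methylene. And the alkyne? C6 carries the acetyl group, and C9 carries a hydrogen.

Which bonds must form? C3-C9 forms and C2-C6 forms. C3-C7 drops to a single bond, C5-C2 drops to a single bond, and C7-C5 rises to a double bond. The triple bond of the alkyne is drawn double in the product. As drawn, from left to right, this step is a Diels-Alder reaction with an alkyne as the dienophile. Turning an acyl group about its bond to the alkyne carbon can give more than one saddle point, and only one of them is given here, so its barrier is not shown to be the lowest; in a check of twelve reactions of ester and ketone alkynes (b3lyp-d3bj with def2-svp, three starts each, one group turned) two or three were found, the next about as high as the lowest on ten.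

The saddle point and the minima on both sides were optimised at B3LYP-D3(BJ)/def2-SVP, and at that saddle point the reacting atoms form a ring of six atoms. Every other level you meet here is a single point on those geometries. So how high is the barrier at the geometry's own level? What do the other levels give for this one saddle point, and how far does each number stand from that one?

One word on the energies: what follows is electronic energy at B3LYP-D3(BJ)/def2-SVP in the gas phase, with each barrier counted from the separated molecules, wherever nothing else is named. At the geometry's own level, you start from a barrier of 9.9 kcal/mol above the separated molecules, in electronic energy at B3LYP-D3(BJ)/def2-SVP in the gas phase. Take a second basis set with the same functional, on the same geometries, and you have a barrier of 13.3 kcal/mol above the separated molecules, in electronic energy at B3LYP-D3(BJ)/def2-TZVP//B3LYP-D3(BJ)/def2-SVP in the gas phase. Go back to the basis set of the geometry's own level with another functional, and you have a barrier of 8.0 kcal/mol above the separated molecules, in electronic energy at PBE0-D3(BJ)/def2-SVP//B3LYP-D3(BJ)/def2-SVP in the gas phase. A third functional on that basis set brings a barrier of 15.2 kcal/mol above the separated molecules, in electronic energy at ωB97X-D/def2-SVP//B3LYP-D3(BJ)/def2-SVP in the gas phase. Last comes a level with its own functional and its own basis set, and it gives a barrier of 15.1 kcal/mol above the separated molecules, in electronic energy at M06-2X/6-311+G(d,p)//B3LYP-D3(BJ)/def2-SVP in the gas phase.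

Now the other end of the path. What separates the two sides as drawn? The geometry's own level gives a -56.4 kcal/mol reaction energy between the separate, relaxed molecules of the two sides, in electronic energy at B3LYP-D3(BJ)/def2-SVP in the gas phase. The second basis set brings a -48.9 kcal/mol reaction energy between the separate, relaxed molecules of the two sides, in electronic energy at B3LYP-D3(BJ)/def2-TZVP//B3LYP-D3(BJ)/def2-SVP in the gas phase. With the next functional you read a -66.5 kcal/mol reaction energy between the separate, relaxed molecules of the two sides, in electronic energy at PBE0-D3(BJ)/def2-SVP//B3LYP-D3(BJ)/def2-SVP in the gas phase. The third functional gives a -61.6 kcal/mol reaction energy between the separate, relaxed molecules of the two sides, in electronic energy at ωB97X-D/def2-SVP//B3LYP-D3(BJ)/def2-SVP in the gas phase. The last level brings a -54.7 kcal/mol reaction energy between the separate, relaxed molecules of the two sides, in electronic energy at M06-2X/6-311+G(d,p)//B3LYP-D3(BJ)/def2-SVP in the gas phase.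

How far does each barrier stand from the one at the geometry's own level? Take the levels in the same order. Begin with the second basis set: set against B3LYP-D3(BJ)/def2-SVP, B3LYP-D3(BJ)/def2-TZVP//B3LYP-D3(BJ)/def2-SVP raises the barrier, counted from the separated molecules, by 3.4 kcal/mol; both barriers are in electronic energy in the gas phase. For the next functional, set against B3LYP-D3(BJ)/def2-SVP, PBE0-D3(BJ)/def2-SVP//B3LYP-D3(BJ)/def2-SVP lowers the barrier, counted from the separated molecules, by 1.9 kcal/mol; both barriers are in electronic energy in the gas phase. For the third functional, set against B3LYP-D3(BJ)/def2-SVP, ωB97X-D/def2-SVP//B3LYP-D3(BJ)/def2-SVP raises the barrier, counted from the separated molecules, by 5.3 kcal/mol; both barriers are in electronic energy in the gas phase. And for the level with its own functional and basis set, set against B3LYP-D3(BJ)/def2-SVP, M06-2X/6-311+G(d,p)//B3LYP-D3(BJ)/def2-SVP raises the barrier, counted from the separated molecules, by 5.2 kcal/mol; both barriers are in electronic energy in the gas phase.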